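For the step `Cl[C:9](CCCC/[CH:5]=[CH:1]/[CH:2]=[CH2:4])=[CH2:7]>>Cl[C@@:9]12CCCC[C@@H:5]1[CH:1]=[CH:2][CH2:4][CH2:7]2`, how high is the barrier at each of three levels of theory, and what is the reaction energy at each?

Two bonds have to be made, C4-C7 and C5-C9, and no bond breaks. C4 and C7 are methylene ends, C9 carries the chlorine, and a chain of four methylene groups links C9 to C5. C7-C9 drops to a single bond, C4-C2 drops to a single bond and C1-C5 drops to a single bond, while C2-C1 rises to a double bond. The product has two six-membered rings that share the C5-C9 bond. As drawn, from left to right, this step is an intramolecular Diels-Alder reaction. At the saddle point the ring fusion is cis.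

The saddle point and the minima on both sides were optimised at B3LYP-D3(BJ)/def2-SVP. Two further levels, B3LYP-D3(BJ)/def2-TZVP and ωB97M-V/def2-TZVP, enter as single points on those geometries. The level is B3LYP-D3(BJ)/def2-SVP in the gas phase, the energies are given in electronic energy and a barrier is counted from the reactant at its lowest located minimum, unless something else is named. The levels are taken one basis set after another, then one functional after another. What does each further level do to the barrier, and what does each barrier then come to?

Start with the new basis set: set against B3LYP-D3(BJ)/def2-SVP, B3LYP-D3(BJ)/def2-TZVP//B3LYP-D3(BJ)/def2-SVP raises the barrier, counted from the reactant at its lowest located minimum, by 3.8 kcal/mol; both barriers are in electronic energy in the gas phase. The remaining level comes next, with a functional and a basis set of its own: set against B3LYP-D3(BJ)/def2-SVP, ωB97M-V/def2-TZVP//B3LYP-D3(BJ)/def2-SVP raises the barrier, counted from the reactant at its lowest located minimum, by 6.4 kcal/mol; both barriers are in electronic energy in the gas phase.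

Now the barriers themselves, in the same order of levels. The step has a barrier that comes to 26.5 kcal/mol above the reactant at its lowest located minimum, in electronic energy at B3LYP-D3(BJ)/def2-SVP in the gas phase. The first single-point level gives a barrier that comes to 30.3 kcal/mol above the reactant at its lowest located minimum, in electronic energy at B3LYP-D3(BJ)/def2-TZVP//B3LYP-D3(BJ)/def2-SVP in the gas phase. The second single-point level gives a barrier that comes to 32.9 kcal/mol above the reactant at its lowest located minimum, in electronic energy at ωB97M-V/def2-TZVP//B3LYP-D3(BJ)/def2-SVP in the gas phase.

What separates the two ends of the path, the open-chain reactant and the bicyclic product? The calculation gives a -42.6 kcal/mol reaction energy between the reactant and the product, each at its lowest located minimum, in electronic energy at B3LYP-D3(BJ)/def2-SVP in the gas phase. Next comes a -35.1 kcal/mol reaction energy between the reactant and the product, each at its lowest located minimum, in electronic energy at B3LYP-D3(BJ)/def2-TZVP//B3LYP-D3(BJ)/def2-SVP in the gas phase. The series closes with a -44.6 kcal/mol reaction energy between the reactant and the product, each at its lowest located minimum, in electronic energy at ωB97M-V/def2-TZVP//B3LYP-D3(BJ)/def2-SVP in the gas phase.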